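`O=S(=O)(c1ccccc1)[N:3]=[N+:1]=[N-:2].C/[CH:8]=[CH:6]\[N+](=O)[O-]`

Note to self, one group swapped. What differs is the group on N3, and everything else stays put. The phenylsulfonyl member as drawn: `O=S(=O)(c1ccccc1)[N:3]=[N+:1]=[N-:2].C/[CH:8]=[CH:6]\[N+](=O)[O-]>>C[C@H:8]1[N:2]=[N:1][N:3](S(=O)(=O)c2ccccc2)[C@H:6]1[N+](=O)[O-]`. The trimethylsilyl member as drawn: `C[Si](C)(C)[N:3]=[N+:1]=[N-:2].C/[CH:8]=[CH:6]\[N+](=O)[O-]>>C[Si](C)(C)[N:3]1[N:1]=[N:2][C@H:8](C)[C@@H:6]1[N+](=O)[O-]`. Both take the partner `C/[CH:8]=[CH:6]\[N+](=O)[O-]`, which has a nitro group on C6 and a methyl group on C8.

Reading the labels: N3 bonds to C6 and N2 bonds to C8, while N1 stays in the middle of the chain. Two bonds form, N3-C6 and N2-C8, and a ring of five atoms closes. C6-C8 drops to a single bond, and N3-N1 drops to a single bond. The varied group stands directly on N3, an atom that takes on a new bond. N2 sits at the other end of the chain, with N1 between it and N3. The nitro group stands on C6, the atom that N3 bonds to, and the methyl group on C8, the atom that N2 bonds to.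

Open questions. How high is the barrier with each group? Does the swap show up at N3, the atom carrying the group, or at N2, at the far end? Where does the step end for each?

Convention for the energies: unless something else is named, barriers are counted from the separated molecules and given in electronic energy, in the gas phase, at ωB97M-V/def2-TZVP//B3LYP-D3(BJ)/def2-SVP. For the swap itself, from the trimethylsilyl member to the phenylsulfonyl member the barrier in electronic energy above the separated molecules at ωB97M-V/def2-TZVP//B3LYP-D3(BJ)/def2-SVP in the gas phase goes up by 1.6 kcal/mol, from 20.1 kcal/mol to 21.7 kcal/mol. Alongside it, the barrier in electronic energy above the separated molecules at B3LYP-D3(BJ)/def2-SVP in the gas phase for the phenylsulfonyl member, 14.1 kcal/mol, is higher than that for the trimethylsilyl member, 13.0 kcal/mol.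

Now the two transition states, one bond at a time. For reading them, the bond orders are of Wiberg's kind, in the IAO basis and the charges are IAO charges, at B3LYP-D3(BJ)/def2-SVP. The bond to ask about is N3-C6, on the atom that carries the group. The two members are about the same in the share of its change in bond order that N3-C6 has made and the charge on C8, all at the transition state. Then N2-C8, at the other end of the chain. N2-C8 has made 48% of its change in bond order at the transition state of the trimethylsilyl member, and N2-C8 has made 43% of its change in bond order at the transition state of the phenylsulfonyl member. And the end of the step, the closed ring with the group still on N3: the reaction energy in electronic energy between the separate, relaxed molecules of the two sides at ωB97M-V/def2-TZVP//B3LYP-D3(BJ)/def2-SVP in the gas phase for the phenylsulfonyl member, -32.1 kcal/mol, is lower than that for the trimethylsilyl member, -30.2 kcal/mol.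

Then the charges, beginning at the atom with the group. Here the charge on N3 at the transition state of the phenylsulfonyl member, -0.43 e, is more negative than that at the transition state of the trimethylsilyl member, -0.40 e. C6 is the atom across the new bond from N3, and the charge on C6 at the transition state of the trimethylsilyl member, -0.09 e, is more negative than that at the transition state of the phenylsulfonyl member, -0.06 e. N2 is the atom still to look at: the charge on N2 at the transition state of the trimethylsilyl member, -0.20 e, is more negative than that at the transition state of the phenylsulfonyl member, -0.14 e.

Does the charge on N2 at the transition state go along with the barrier here?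

In this pair the lower barrier in electronic energy above the separated molecules at ωB97M-V/def2-TZVP//B3LYP-D3(BJ)/def2-SVP in the gas phase goes with the more negative charge on N2 at the transition state.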